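What could the forecaster see, and what was hidden from it? It saw two drawn molecules, the product, and the list of bonds that change; it saw no energy, no length and no bond order. Partner A is `[H]/N=[CH:8]/[NH2:7]`, which bears N7 and C8, and partner B is `[CH2:5]=[N:4]CC`, which bears N4 and C5. The whole step, with labels, is `CC[N:4]=[CH2:5].[H]/N=[CH:8]/[NH2:7]>>[H]/N=[CH:8]/[CH2:5][N:4](CC)[NH2:7]`. Read off the drawing, C5-C8 forms and N4-N7 forms, while N7-C8 breaks. The reacting atoms C5, N4, N7 and C8 close a ring of four atoms at the transition state.

From this the forecaster reasoned that a single bond adding across a double bond through four centres has no helpful orbital route. The barrier should therefore be set by the cost of breaking N7-C8, the forecaster thought, and it reasoned that the new bonds would repay only part of that cost. It expected the lone pairs on the nitrogen atoms to give some relief, with N4 expected to donate toward N7 as the amino group leaves C8. The forecaster argued that the second nitrogen on C8 could steady positive character there, so the barrier should stay below that of hydrocarbon cases. As for geometry, the forecaster pictured forming bonds that would still be long and a breaking bond that would be stretched only in part. The forecaster judged that making and breaking would stand near their midpoint, so it expected a central transition state.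

What has to be known before any of this can be weighed? The geometry of the saddle point comes to hand at once. For the new nitrogen-nitrogen contact the optimised structure has N4-N7 at 1.78 Å at the transition state, against N4-N7 at 1.41 Å at the product end of the path. On this distance, the blind forecast of 2.00 Å for N4-N7 at the transition state is 0.22 Å longer than the calculated value. What of the bond that must go? The path begins with N7-C8 at 1.36 Å at the reactant end of the path and reaches N7-C8 at 1.52 Å at the transition state. The forecast of 1.90 Å for N7-C8 is 0.38 Å longer than the calculated value. The carbon-carbon contact completes the ring: the saddle point shows C5-C8 at 1.68 Å.

Lengths alone do not say how far each bond has come, and a measure is needed for that. Here by bond order is meant the Wiberg bond order in the IAO basis, by charge the IAO charge, at B3LYP-D3(BJ)/def2-SVP. On that measure C5-C8 stands at 76% of its change in bond order at the transition state, and N4-N7 stands at 61% of its change in bond order. For the breaking bond, N7-C8 stands at 33% of its change in bond order. Is the change spread over separate phases? In the calculation along the path the bonds change in one stage, and along the path N7-C8 lags behind N4-N7. How do the three bonds stand as a group? The three forming and breaking bonds have made 57% of their change in bond order on average at the transition state. Where the saddle point lies on the path is then the question, and the blind forecast that the transition state would be central holds: the transition state is central.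

What does it cost to reach this geometry? A convention has to be fixed before an energy means anything: what follows is electronic energy at ωB97M-V/def2-TZVP on geometries from B3LYP-D3(BJ)/def2-SVP in the gas phase wherever nothing else is named, with each barrier counted from the separated molecules. Which of the two molecules pays for the deformation can be asked next. Bending the amidine partner takes 46.2 kcal/mol of electronic energy to distort partner A into its transition-state shape at B3LYP-D3(BJ)/def2-SVP in the gas phase. The imine partner needs 30.1 kcal/mol of electronic energy to distort partner B into its transition-state shape at B3LYP-D3(BJ)/def2-SVP in the gas phase. What do the deformed molecules get back from each other? The computed answer is an electronic interaction energy of 0.8 kcal/mol between the two distorted partners at the transition state at B3LYP-D3(BJ)/def2-SVP in the gas phase. How does the height of the saddle point depend on the functional? The single-point energies show a barrier of 82.3 kcal/mol in electronic energy above the separated molecules at M06-2X/def2-TZVP//B3LYP-D3(BJ)/def2-SVP in the gas phase. The reference value of this text is a barrier of 81.4 kcal/mol in electronic energy above the separated molecules at ωB97M-V/def2-TZVP//B3LYP-D3(BJ)/def2-SVP in the gas phase. Set against that height, the blind forecast of 46.0 kcal/mol for the barrier in electronic energy above the separated molecules at ωB97M-V/def2-TZVP//B3LYP-D3(BJ)/def2-SVP in the gas phase lies 35.4 kcal/mol under the calculated value.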